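The groups at the reacting atoms can be read straight off the drawing of the step: `C[C:2](C)=[CH:8][NH:9][C:6](C)(C)[CH3:3]>>C[C:2](C)(/[CH:8]=[NH+:9]\[C-:6](C)C)[CH3:3]`. A carbon-carbon bond forms, a carbon-carbon bond breaks, a carbon-nitrogen single bond becomes a double bond and a carbon-carbon double bond becomes a single bond: this step and the other members of its class, steps that start from one molecule, taken from a public data set and computed anew, share this pattern of bonds. The class takes in which changing bonds share an atom and leaves out all else in a structure; in size the members go up to 9 non-hydrogen atoms. In the reactant, C2 carries two methyl groups and is joined by a double bond to C8. C8 bears one hydrogen and is bonded to N9, which makes the molecule an enamine. N9 also bears one hydrogen and links C8 to C6. C6 is the central carbon of a tert-butyl group, and C3 is one of the three methyl carbons of that group. The molecule is neutral and open-chain. The path from C2 through C8 and N9 to C6 spans three bonds, and C3 is attached at the end of it. In the step, the methyl carbon C3 leaves C6 and ends up on C2: the C6-C3 bond breaks and the C3-C2 bond forms. The C2-C8 bond drops to a single bond. The product is drawn with separated charges and is neutral overall. C2 now bears three methyl groups, C8 has a double bond to N9, N9 carries the positive charge, and C6, with two methyl groups left on it, carries the negative charge. Both barriers are electronic energies in the gas phase, counted from the minimum at the reactant end of the path, on geometries from B3LYP-D3(BJ)/def2-SVP. At M06-2X/def2-TZVP this step's barrier is 90.5 kcal/mol, at ωB97M-V/def2-TZVP 91.4 kcal/mol: a move by +0.9 kcal/mol. The class's own record, 38 steps computed alike: a median move of +0.4 kcal/mol, eight of ten from -1.2 kcal/mol to +1.5 kcal/mol: this step lies inside that span. The class's median move is small, +0.4 kcal/mol, so it is the allowance that counts; what carries over to a next step computed alike is the barrier at M06-2X/def2-TZVP plus the class's median, with an allowance of 1.6 kcal/mol, as an estimate of the barrier at ωB97M-V/def2-TZVP: in the class itself that held for eight of ten or more of the steps. If nothing is added, this step's barrier at M06-2X/def2-TZVP is 0.9 kcal/mol off the one at ωB97M-V/def2-TZVP; adding the median gives 90.9 kcal/mol and leaves 0.5 kcal/mol: within the allowance. The 38 steps counted include this step.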